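Begin at the reactant end of the path, before any bond has started to change. The step as drawn is `Brc1ccc([NH2+:8][BH3-:9])cc1.C/[CH:5]=[N:3]/C>>Brc1ccc([NH:8][BH2:9])cc1.C[CH2:5][NH:3]C`. As drawn, from left to right, this step is a transfer of two hydrogens from an amine borane to an imine.

Take the left side molecule by molecule. What is the first one? It is the amine borane `Brc1ccc([NH2+:8][BH3-:9])cc1`. Its nitrogen, N8, carries a benzene ring, the hydrogen H8 and one other hydrogen, and it is joined to boron by a single bond. The ring has a bromine atom para to N8. The boron, B9, carries H9 and two other hydrogens. As drawn, N8 bears a formal plus charge and B9 a formal minus charge.

And the second molecule? It is the imine `C/[CH:5]=[N:3]/C`. C5 is doubly bonded to N3. C5 carries a methyl group and one hydrogen, and N3 carries a methyl group and no hydrogen.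

Which hydrogens travel? Read the hydrogen counts on the labelled atoms across the arrow. H8 starts on nitrogen N8 and ends on nitrogen N3. H9 starts on boron B9 and ends on carbon C5. So H8-N3 forms and H8-N8 breaks, while H9-C5 forms and B9-H9 breaks. You count two bonds that form and two that break, all four in the same step. C5-N3 drops to a single bond.

What stands on the right? One product is `[BH2:9][NH:8]c1ccc(Br)cc1`. There N8 keeps the benzene ring and its other hydrogen, B9 keeps its two other hydrogens, and the formal charges are gone. B9 and N8 are drawn with a single line on both sides of the arrow. The second product is `C[CH2:5][NH:3]C`, a secondary amine. C5 now carries its methyl group and two hydrogens, one of them the former H9, and that makes an ethyl group on N3. N3 carries this ethyl group, its methyl group and the former H8.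

What sits at the reacting atoms, then? You have the benzene ring on N8, with its bromine atom on the para carbon, a methyl group on C5 and a methyl group on N3.

Energies are electronic, at B3LYP-D3(BJ)/def2-SVP in the gas phase, counted from the complex of the two partners; how far a bond has come means the share made of its change in Wiberg bond order between the path's two ends. 17.6 kcal/mol up to the saddle point, -22.4 kcal/mol from end to end of the path. The saddle point has H8-N3 at 1.11 Å (bond order 0.67), H9-C5 at 2.12 Å (bond order 0.09), H8-N8 at 1.61 Å (bond order 0.21) and B9-H9 at 1.27 Å (bond order 0.85). There the four forming and breaking bonds have come 41% of their way on the mean; in its class, 36 steps computed alike, the median is 38% and eight of ten lie between 36% and 41%: this step lies at the upper edge of that span, within a point of its end. These steps split at their median reaction energy, -19.1 kcal/mol: the more downhill half has its saddle points at a median of 38%, the other half at 38%: within a point of each other: in this class the two halves do not part; this step is of the more downhill half. Its class beside two others computed alike, in the order of their median reaction energies; each gives that median and the median of how far the bonds have come at the saddle points: a loss of carbon dioxide from a dioxazolone to an isocyanate (the Lossen type), 65 steps: -46.0 kcal/mol, 45%; this step's class, 36 steps: -19.1 kcal/mol, 38%; a loss of dihydrogen from a five-membered ring (a 1,4-elimination across the ring), 128 steps: +10.1 kcal/mol, 47%. A next step of this step's class has 3 points to allow for around the class's median: eight of ten or more of its steps keep within that.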